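Bonds to make and break, by atom label, come straight off this drawing: `C[C:4]#[N+:7][O-:3].CO[C@@H](C)[CH:6]=[O:5]>>CO[C@@H](C)[C@@H:6]1[O:3][N:7]=[C:4](C)[O:5]1`. The step drawn here, read from left to right, is a 1,3-dipolar cycloaddition of a nitrile oxide to a carbonyl group. Two bonds form: C4-O5, joining the nitrile carbon to the carbonyl oxygen, and O3-C6, joining the oxide oxygen to the carbonyl carbon. No bond is drawn as breaking outright. Two multiple bonds each give up one bond: the C4-N7 triple bond becomes a double bond, and the O5-C6 double bond drops to a single bond. The nitrile oxide is an unbranched chain of C4, N7 and O3 with a methyl group on C4, a formal positive charge on N7 and a formal negative charge on O3. Its partner is an aldehyde: C6 carries one hydrogen and, next door, a stereocentre bearing a methoxy group and a methyl group. The product carries no formal charges, and C4, O5, C6, O3 and N7 make up its five-membered ring. C6 is drawn there with a defined configuration, so the product has two stereocentres. Barriers are told in electronic energy, at B3LYP-D3(BJ)/def2-SVP; nothing was optimised in a solvent model: the gas-phase geometries are kept, and the energy in such a model is computed on them as they are; every barrier is taken from the separated molecules. For this step a barrier of 7.8 kcal/mol in the gas phase stands beside one of 9.3 kcal/mol in a conductor-like polarizable continuum model of toluene: a change of +1.5 kcal/mol. In the class as counted, 72 steps, the shifts centre on a median of +1.5 kcal/mol, with eight of ten inside +1.2 kcal/mol to +1.9 kcal/mol; this step belongs to those counted and lies within that span. When a further step of the class is taken up, add 1.5 kcal/mol to the value in the gas phase, and the result estimates that step's barrier in the conductor-like model of toluene; that estimate has a margin of 0.4 kcal/mol (so far does the span reach from its median); the margin is on the shift alone, not on how true the continuum model is. Put to this step, the rule gives 7.8 kcal/mol plus 1.5 kcal/mol, or 9.3 kcal/mol: to the tenth the barrier computed in the conductor-like model of toluene; had nothing been added, 1.5 kcal/mol would lie between the two.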